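As drawn, the reactant `COC/[C:4](C)=[N:6]\[OH:7]` is an oxime. C4 carries a methyl group and a methoxymethyl group and is joined by a double bond to N6. N6 in turn is bonded to O7, and O7 bears the hydrogen H7. The product `COC[C+:4](C)[NH:6][O-:7]` keeps the same skeleton, but the former H7 now sits on N6, O7 is drawn with a negative charge and C4 with a positive one. The change on the drawing is therefore the move of one hydrogen between two atoms that are themselves bonded to each other: N6-H7 forms and O7-H7 breaks.

From these structures alone a forecaster reasoned as follows. The forecaster pictured H7 bridging N6 and O7 on its way across, and it reasoned that neither partial bond could be well aligned in such an arrangement. With no second molecule to carry the hydrogen, the barrier was expected to be high. The forecaster judged the charge-separated product to be the less stable partner, and it reasoned that the methyl and methoxymethyl groups on C4 would offer little compensation. The ether oxygen, in the forecaster's view, could not reach the migrating hydrogen. Because the forecaster thought the product lies above the reactant, the transition state was expected to come late. One motion of one hydrogen should change both bonds, so the forecaster expected them to change together. It also expected a path in a single stage with no intermediate.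

Two conventions are needed before the path can be followed. For the energies, the level is B3LYP-D3(BJ)/def2-SVP in the gas phase and the energies are given in electronic energy, unless something else is named; a barrier is counted from the minimum at the reactant end of the path. For the bonds, by bond order is meant the Wiberg bond order in the IAO basis.

The path is best followed by watching H7 and its two distances, to O7 and to N6. Near the reactant end, at 12% of the stretch of the path in which the bonds change the electronic energy at B3LYP-D3(BJ)/def2-SVP in the gas phase is 19.3 kcal/mol above the minimum at the reactant end of the path, with N6-H7 at 1.49 Å (bond order 0.06), O7-H7 at 0.98 Å (0.77). The next thing to locate is the top of the profile. In the computed path, the transition state lies at 72% of the stretch of the path in which the bonds change. The climb to that point amounts to a barrier in electronic energy above the minimum at the reactant end of the path at B3LYP-D3(BJ)/def2-SVP in the gas phase that comes to 53.8 kcal/mol. A single-point check on the same geometries yields a barrier in electronic energy above the minimum at the reactant end of the path at ωB97M-V/def2-TZVP//B3LYP-D3(BJ)/def2-SVP in the gas phase that comes to 55.9 kcal/mol. On the height of the barrier, the blind forecast of 55.0 kcal/mol for the barrier in electronic energy above the minimum at the reactant end of the path at B3LYP-D3(BJ)/def2-SVP in the gas phase lies 1.2 kcal/mol over the calculated value and counts as a hit.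

Beyond the top, the same two distances are again what to look at. Toward the product end, at 89% of the stretch of the path in which the bonds change the electronic energy at B3LYP-D3(BJ)/def2-SVP in the gas phase is 50.2 kcal/mol above the minimum at the reactant end of the path, with N6-H7 at 1.07 Å (bond order 0.70), O7-H7 at 1.41 Å (0.13).

Three qualitative questions remain. Regarding the place of the saddle point: the blind forecast that the transition state would be late holds: judged by how far the bond changes have come, the transition state is late. The forecast that the path would run in one stage holds: the path runs in one stage. The sequence of the two bonds to H7 can be addressed only through their midpoints. The calculation finds that O7-H7 reaches half of its change at 55% of the stretch of the path in which the bonds change, and that N6-H7 reaches half of its change at 61% of that stretch. As to the sequence itself, the blind forecast that the two bonds would change together along the path is one that the numbers lean slightly against: they put O7-H7 ahead of N6-H7, though not by enough on every measure for a firm call.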